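A morpholine ring and a benzisothiazole are joined through a carbonyl group in `C[C@@H]1O[C@H](C)[CH2:1][N:7]([C:2]([c:4]2c3ccc(Nc4n[nH]c5cccnc45)cc3s[n:3]2)=[O:6])[CH2:5]1`. The morpholine nitrogen N7 bonds to the carbonyl carbon C2, and C2 bonds to C4 of the isothiazole ring, where the ring nitrogen N3 sits next to C4 and bonds to the ring sulfur. From the benzene part of that fused system, a bridging amine nitrogen leads to a pyrazole ring fused to a pyridine ring. Each morpholine carbon bonded to the ring oxygen carries a methyl group, and the methylene carbons C1 and C5 complete the ring on either side of N7.

The step is a rotation about the carbon-nitrogen bond of a tertiary amide. N7 carries C1 and C5, C2 carries O6 and C4, and these four atoms are carried past one another as the motion proceeds. OrbMol v2, a neural network potential, gave the geometries and energies. The morpholine ring travels as a unit on one side of the axis, and the aromatic system, with its bridging amine and fused rings, travels on the other.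

The drawing is the same at both ends of the path, and it leaves several matters open. Which methylene carbon lies on the side of O6 at each end? Do the bonds at N7 stay in one plane on the way over? How far does C2-N7 stretch? Does the aromatic ring attached at C4 stay still? What does the crossing cost?

The torsions answer the first question. The side of O6 is held by C5 in the starting form and by C1 in the final form. The torsion angle O6-C2-N7-C1 goes from about -175° in the starting form to 64° at the top of the barrier and to about -10° in the final form. In the starting form the torsion O6-C2-N7-C5 is about 10°, at the top of the barrier -64°, in the final form about 175°. At the top of the barrier both groups on N7 lean toward O6, one on each face of the carbonyl plane. At the top of the barrier the sum of the three bond angles at N7 comes to about 340°; it is 360° in the starting form and 360° in the final form. C2-N7 reads 1.43 Å at the top of the barrier, against 1.35 Å in the starting form and 1.35 Å in the final form. C2-C4 stays at 1.50 Å throughout. C2-C4 turns as well on the way. At the top of the barrier the twist about C2-C4 (zero when flat) comes to about 10°; it is about 45° in the starting form and about 45° in the final form.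

The potential was trained to reproduce ωB97M-V/def2-TZVPD. The energies complete the account of this path from form to form. Read electronic energy, gas phase, counted from the starting form. The path from one form to the other crosses a saddle point 20.0 kcal/mol above the start. Only one starting conformer was followed. End minus start is 0.0 kcal/mol, too little to call one the lower. A second saddle point, with the pyramid at nitrogen inverted, was not sought.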